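Start with what is drawn, and claim nothing beyond it: `C[CH:3](C)[CH:1](O)[CH2:9]C[C:2](N)=[CH2:8]>>C[C:3](C)=[CH:1]O.N[C:2]1([CH3:8])C[CH2:9]1`. C1 carries a hydroxyl group and one hydrogen, and it is bonded to C3 and C9. C3 carries two methyl groups and the hydrogen H3. C9 is a methylene group, and one further methylene group links it to C2. C2 bears an amino group and a double bond to the terminal methylene carbon C8.

Two molecules stand on the right of the arrow. One is `C[C:3](C)=[CH:1]O`, where C1 keeps its hydroxyl group and C3 keeps both methyl groups. The other is `[CH3:8][C:2]1(N)C[CH2:9]1`, a three-membered ring made of C2, C9 and the linking methylene group. C2 keeps its amino group there, and C8 has become a methyl group.

What changes can be read from the labels. Two bonds break, H3-C3 and C9-C1, and two form, C8-H3 and C2-C9. C3-C1 rises to a double bond and C2-C8 drops to a single bond. The reacting atoms form a ring of six atoms at the transition state.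

What would one expect from these structures alone? The forecaster reasoned that the hydrogen shift was the easy part. It thought the amino group on C2 made C8 a natural acceptor for the hydrogen. Forcing C9 onto C2 should be the hard part, and the forecaster expected that carbon migration to lag behind the hydrogen. H3-C3 should then change before C9-C1. A clear split between an easy hydrogen step and a hard carbon migration should give a path in two stages through one saddle. The forecaster reasoned that a product with a three-membered ring would lie uphill or near level with the reactant. The transition state should then lie late and resemble the products. Two cleavages and a ring closure in one event should cost a very high barrier.

Four things therefore need numbers: how high the barrier is, where the transition state lies, in what sequence the bonds change, and whether the path has one stage or two. A sceptic asks first what the numbers mean. Unless something else is named, an energy here is an electronic energy at B3LYP-D3(BJ)/def2-SVP in the gas phase, and a barrier is counted from the minimum at the reactant end of the path. The bond orders are of Wiberg's kind, in the IAO basis.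

Where do H3 and C9 stand on the climb, between their old partners and their new ones? At 26% of the stretch of the path in which the bonds change the electronic energy at B3LYP-D3(BJ)/def2-SVP in the gas phase is 70.2 kcal/mol above the minimum at the reactant end of the path, with C8-H3 at 1.60 Å (bond order 0.20), C2-C9 at 2.28 Å (0.07), H3-C3 at 1.21 Å (0.70), C9-C1 at 1.96 Å (0.84).

Where, then, is the top of the climb? The transition state lies at 44% of the stretch of the path in which the bonds change. And how high is it? The calculation arrives at a barrier in electronic energy above the minimum at the reactant end of the path at B3LYP-D3(BJ)/def2-SVP in the gas phase that comes to 87.7 kcal/mol. Right beside it stands a barrier in electronic energy above the minimum at the reactant end of the path at ωB97M-V/def2-TZVP//B3LYP-D3(BJ)/def2-SVP in the gas phase that comes to 96.9 kcal/mol. The blind forecast of 62.0 kcal/mol for the barrier in electronic energy above the minimum at the reactant end of the path at B3LYP-D3(BJ)/def2-SVP in the gas phase came out 25.7 kcal/mol too low.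

How far have the bonds come at the top? The blind forecast that the transition state would be late does not hold: judged by how far the bond changes have come, the transition state is central. What of the two bonds to H3 at that point? H3-C3 and C8-H3 are about equally far along at the transition state. And the two carbon-carbon bonds of the ring? At the transition state, H3-C3 is further along than C9-C1, and at the transition state, C2-C9 is less advanced than C9-C1.

Do the bonds change together, or one after the other? The place where each bond reaches its midpoint is the thing to ask for, beginning with the pair around H3. H3-C3 is half changed at 32% of the stretch of the path in which the bonds change, and C8-H3 is half changed at 33% of that stretch. Now the pair around C9. C9-C1 is half changed at 45% of that stretch, and C2-C9 is half changed at 62% of that stretch. Along the path C2-C9 lags behind H3-C3. On the sequence of the two breaking bonds: the blind forecast that H3-C3 would change before C9-C1 along the path has the numbers leaning in its favour: they put H3-C3 ahead, though not by enough on every measure for a firm call. And the form of the path as a whole? The forecast that the path would run in two stages does not hold: along the path the bonds change in one stage.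

One question remains on the far side of the top. What do the four bonds look like at the last point taken here? At 97% of the stretch of the path in which the bonds change the electronic energy at B3LYP-D3(BJ)/def2-SVP in the gas phase is 59.0 kcal/mol above the minimum at the reactant end of the path, with C8-H3 at 1.09 Å (bond order 0.94), C2-C9 at 1.76 Å (0.81), H3-C3 at 2.18 Å (0.02), C9-C1 at 2.49 Å (0.04). The point at 97% of that stretch is not the path's end: its energy stands 29.9 kcal/mol above the minimum at the product end of the path. The step has a reaction energy in electronic energy between the minima at the two ends of the path at B3LYP-D3(BJ)/def2-SVP in the gas phase that comes to 29.1 kcal/mol.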